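Start with the drawing. The epoxide `COC[C@H]1[CH2:1][O:3]1` is a three-membered ring made of one oxygen and two carbons. One ring carbon is a plain methylene, C1; the other carries a methoxymethyl side chain. The ring oxygen is O3. The partner is methoxide, `C[O-:8]`, with its negative charge on O8. In this step O8-C1 forms and C1-O3 breaks, so the charge ends up on O3, an alkoxide on the carbon that bears the side chain, as in `COCC([O-])COC`.

The forecaster reasoned that methoxide is a strong nucleophile and that the ring is eager to open. It also reasoned that the anion would give up some of its stabilisation by the polar medium on the way to the transition state, so a middling climb was expected. For the reaction energy, the forecaster argued that one carbon-oxygen bond would be traded for another of like strength, and that the release of the ring's stored energy should set the size of the drop. The forecaster thought a secondary alkoxide would be a somewhat poorer home for the charge than methoxide, so a small part of that release was expected to be taken back.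

Before any number, the convention: energies are given in electronic energy at ωB97M-V/def2-TZVP//B3LYP-D3(BJ)/ma-def2-SVP (with p functions on hydrogen) in a conductor-like polarizable continuum model of methanol, unless something else is named, and a barrier is counted from the separated molecules; the geometries were optimised in that medium too. For the attack at C1 the calculation finds a barrier in electronic energy above the separated molecules at ωB97M-V/def2-TZVP//B3LYP-D3(BJ)/ma-def2-SVP (with p functions on hydrogen) in a conductor-like polarizable continuum model of methanol that comes to 9.5 kcal/mol. On the height of the climb, the blind forecast of 17.0 kcal/mol for the barrier in electronic energy above the separated molecules at ωB97M-V/def2-TZVP//B3LYP-D3(BJ)/ma-def2-SVP (with p functions on hydrogen) in a conductor-like polarizable continuum model of methanol was 7.5 kcal/mol too high. The product side lies at a reaction energy of -30.1 kcal/mol in electronic energy between the separate, relaxed molecules of the two sides at ωB97M-V/def2-TZVP//B3LYP-D3(BJ)/ma-def2-SVP (with p functions on hydrogen) in a conductor-like polarizable continuum model of methanol. The blind forecast of -19.0 kcal/mol for the reaction energy in electronic energy between the separate, relaxed molecules of the two sides at ωB97M-V/def2-TZVP//B3LYP-D3(BJ)/ma-def2-SVP (with p functions on hydrogen) in a conductor-like polarizable continuum model of methanol was 11.1 kcal/mol too high.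

That is one way to quote this saddle point, and the same structure carries other values. Step through the kinds of energy one at a time. As a start, going from electronic energy to electronic energy with zero-point energy at B3LYP-D3(BJ)/ma-def2-SVP (with p functions on hydrogen) in a conductor-like polarizable continuum model of methanol moves the barrier, counted from the separated molecules, by 0.9 kcal/mol, which counts as about the same. Next, going from electronic energy to enthalpy at B3LYP-D3(BJ)/ma-def2-SVP (with p functions on hydrogen) in a conductor-like polarizable continuum model of methanol moves the barrier, counted from the separated molecules, by 0.5 kcal/mol, which counts as about the same. The free energy of activation is the free energy of the transition state minus that of the starting materials, with the thermal and entropy terms of both counted in. For this step, going from electronic energy to free energy (harmonic, 1 atm) at B3LYP-D3(BJ)/ma-def2-SVP (with p functions on hydrogen) in a conductor-like polarizable continuum model of methanol raises the barrier, counted from the separated molecules, by 11.3 kcal/mol. With the soft vibrations handled the other way, going from electronic energy to free energy (low modes after Grimme, 1 atm) at B3LYP-D3(BJ)/ma-def2-SVP (with p functions on hydrogen) in a conductor-like polarizable continuum model of methanol raises the barrier, counted from the separated molecules, by 11.5 kcal/mol. Changing the standard state gives a barrier in free energy (harmonic, 1 M) above the separated molecules at ωB97M-V/def2-TZVP//B3LYP-D3(BJ)/ma-def2-SVP (with p functions on hydrogen) in a conductor-like polarizable continuum model of methanol that comes to 18.9 kcal/mol.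

Now keep the geometries and swap the method: on the geometries optimised at B3LYP-D3(BJ)/ma-def2-SVP (with p functions on hydrogen), the saddle point's and those of the minima on both sides, the barrier in electronic energy above the separated molecules in a conductor-like polarizable continuum model of methanol comes to 10.1 kcal/mol at B3LYP-D3(BJ)/ma-def2-SVP (with p functions on hydrogen), 7.0 kcal/mol at B3LYP-D3(BJ)/def2-TZVP, 12.6 kcal/mol at M06-2X/def2-TZVP, 10.9 kcal/mol at ωB97X-D/def2-TZVP and 9.5 kcal/mol at ωB97M-V/def2-TZVP. The surroundings come at the end, and going from the gas phase to a conductor-like polarizable continuum model of dichloromethane at B3LYP-D3(BJ)/ma-def2-SVP (with p functions on hydrogen), both on the geometries optimised in a conductor-like polarizable continuum model of methanol, in electronic energy, raises the barrier, counted from the separated molecules, by 21.9 kcal/mol. For the medium of the geometries themselves, going from the gas phase to a conductor-like polarizable continuum model of methanol at B3LYP-D3(BJ)/ma-def2-SVP (with p functions on hydrogen), both on the geometries optimised in a conductor-like polarizable continuum model of methanol, in electronic energy, raises the barrier, counted from the separated molecules, by 24.1 kcal/mol.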